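Bonds to make and break, by their labels, come off the reaction as drawn: `CC[N+:5](=[CH2:7])[O-:1].C/[N:2]=[CH:9]/CC(F)(F)F>>CC[N:5]1[CH2:7][N:2](C)[C@@H:9](CC(F)(F)F)[O:1]1`. As drawn, from left to right, this step is a 1,3-dipolar cycloaddition of a nitrone to an imine. The new bonds are C7-N2 and O1-C9.

Take the nitrone, `CC[N+:5](=[CH2:7])[O-:1]`. Its reacting atoms are C7, N5 and O1. C7 is a bare methylene end: two hydrogens and a double bond to N5. N5 carries the formal plus charge and the ethyl group, the one substituent on this molecule. O1 is joined to N5 alone and carries the formal minus charge.

The imine, `C/[N:2]=[CH:9]/CC(F)(F)F`, brings two reacting atoms, N2 and C9, joined by a double bond. N2 bears a methyl group. C9 bears one hydrogen and the trifluoroethyl group, whose methylene is joined to C9 and whose three fluorines sit on the next carbon. As drawn, the methyl and the trifluoroethyl group stand trans across that double bond.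

The pairing is C7 with N2 and O1 with C9. C7-N5 drops to a single bond, and N2-C9 drops to a single bond. N5-O1 is drawn single on both sides. No bond is drawn as breaking. In the optimised transition state the reacting atoms form a ring of five atoms, endo.

The product, `CC[N:5]1[CH2:7][N:2](C)[C@@H:9](CC(F)(F)F)[O:1]1`, is a neutral ring of five atoms, closed by the two new bonds. N5 now bears the ethyl group with the formal charges gone, C7 is a methylene between N5 and N2, and C9 is a stereocentre bearing hydrogen, the trifluoroethyl group, N2 and O1.

Barriers from the separated molecules, in electronic energy, in the gas phase, on geometries optimised at B3LYP-D3(BJ)/def2-SVP. This step's barrier is 12.2 kcal/mol at B3LYP/def2-SVP and 4.6 kcal/mol at B3LYP-D3(BJ)/def2-SVP: it moves by -7.6 kcal/mol. Among the 47 steps of its class computed alike the median move is -8.0 kcal/mol; between -8.9 kcal/mol and -6.7 kcal/mol lie eight of ten: this step lies inside that span. In eight of ten or more of these steps the class's median, added to the barrier at B3LYP/def2-SVP, gave the barrier at B3LYP-D3(BJ)/def2-SVP to within 1.3 kcal/mol: on a next step of the class computed alike allow for that much. For this step too the sum came within the allowance: 4.2 kcal/mol, 0.4 kcal/mol from its barrier at B3LYP-D3(BJ)/def2-SVP; without the median added the miss is 7.6 kcal/mol; this step is one of the 47 steps counted.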